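`C=[C:1]([O:3]C)[C:6](N)=[C:5]=[O:8]`

Four atoms make up the ring in which everything happens at the saddle point: C1, O3, C5 and C6. The starting material is `C=[C:1]([O:3]C)[C:6](N)=[C:5]=[O:8]`. In it C1 carries the methoxy oxygen O3 and is joined to C6, which bears the amino group. C6 in turn is joined to the ketene carbon C5, and C5 ends in O8. The product is `C=[C:1]=[C:6](N)[C:5](=[O:8])[O:3]C`, an allene with a methyl ester on C6.

Reading one drawing against the other, the methoxy group moves from C1 across to C5. O3-C5 forms and C1-O3 breaks. C6-C5 drops to a single bond and C1-C6 rises to a double bond. O8 stays where it is, as the carbonyl oxygen of the new ester. The whole step reads `C=[C:1]([O:3]C)[C:6](N)=[C:5]=[O:8]>>C=[C:1]=[C:6](N)[C:5](=[O:8])[O:3]C`.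

A synthetic chemist who meets a barrier for such a shift in a paper meets it at some level of theory. How high is the climb for this methoxy shift? And how much does that number move when the same structures are handed to another level? The saddle point and the minima on both sides of it were optimised once, and the other levels are single points on those structures. For what comes next, the level is B3LYP-D3(BJ)/def2-SVP in the gas phase and the energies are given in electronic energy, unless something else is named; a barrier is counted from the minimum at the reactant end of the path.

As for the climb, on the geometries optimised at B3LYP-D3(BJ)/def2-SVP, the saddle point's and those of the minima on both sides, the barrier in electronic energy above the minimum at the reactant end of the path in the gas phase comes to 37.2 kcal/mol at B3LYP-D3(BJ)/def2-SVP, 37.3 kcal/mol at B3LYP/def2-SVP, 40.8 kcal/mol at M06-2X/def2-TZVP and 37.9 kcal/mol at ωB97M-V/def2-TZVP.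

Next comes the energy change from reactant to product. The geometry's own level yields a reaction energy in electronic energy between the minima at the two ends of the path at B3LYP-D3(BJ)/def2-SVP in the gas phase that comes to -11.7 kcal/mol. Leaving out the dispersion term, one finds a reaction energy in electronic energy between the minima at the two ends of the path at B3LYP/def2-SVP//B3LYP-D3(BJ)/def2-SVP in the gas phase that comes to -12.5 kcal/mol. The third level returns a reaction energy in electronic energy between the minima at the two ends of the path at M06-2X/def2-TZVP//B3LYP-D3(BJ)/def2-SVP in the gas phase that comes to -11.3 kcal/mol. The fourth level has a reaction energy in electronic energy between the minima at the two ends of the path at ωB97M-V/def2-TZVP//B3LYP-D3(BJ)/def2-SVP in the gas phase that comes to -11.5 kcal/mol.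

Now the shifts of the barrier against the geometry's own level, in the same order of levels. For the dispersion term, at B3LYP-D3(BJ)/def2-SVP, in electronic energy, the D3(BJ) dispersion term moves the barrier, counted from the minimum at the reactant end of the path, by 0.1 kcal/mol, which counts as about the same. Going from B3LYP-D3(BJ)/def2-SVP to M06-2X/def2-TZVP//B3LYP-D3(BJ)/def2-SVP, in electronic energy in the gas phase, raises the barrier, counted from the minimum at the reactant end of the path, by 3.6 kcal/mol. Going from B3LYP-D3(BJ)/def2-SVP to ωB97M-V/def2-TZVP//B3LYP-D3(BJ)/def2-SVP, in electronic energy in the gas phase, moves the barrier, counted from the minimum at the reactant end of the path, by 0.7 kcal/mol, which counts as about the same.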